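Start with what sits where in the drawing. The reaction as drawn is `CO[B:9](OC)[CH2:7]/[CH:3]=[CH:2]/Cl.FC(F)C[CH:6]=[O:8]>>CO[B:9](OC)[O:8][C@@H:6](CC(F)F)[C@H:2](Cl)[CH:3]=[CH2:7]`. Boron B9 carries two methoxy groups and is joined to the methylene carbon C7. C7 is bonded to C3, C3 is double-bonded to C2, and C2 carries the chlorine. On the other partner, C6 is the aldehyde carbon, double-bonded to O8, and it bears a hydrogen and a difluoroethyl group.

As drawn, from left to right, this step is an allylboration of an aldehyde.

In the drawing, C2-C6 forms, B9-O8 forms and C7-B9 breaks. Along with these, C3-C7 rises to a double bond, while C2-C3 and O8-C6 each drop to a single bond. At the transition state, B9, O8, C6, C2, C3 and C7 make up a ring of six atoms, and that ring is a boat.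

The forecaster reasoned that the boat should put the barrier above that of a chair. It argued that the chlorine on C2 would make that end a poorer attacker and that the difluoroethyl group would make C6 a better target, with the two effects expected to cancel roughly. From the structures one would expect B9, which the forecaster took for a strong Lewis acid (probably wrongly, as a boronic ester is only a mild one), to take up O8 as a natural donor, so the B9-O8 change should come ahead of the C7-B9 change. The forecaster pictured the allyl chain keeping its boron until the new double bond was established. The forecaster reasoned that a strongly exothermic step would put the transition state before the midpoint, but that the boat would push it back to the centre. It expected one concerted transition state and a single stage.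

Now follow the path from the reactant end. Unless something else is named, an energy here is an electronic energy at B3LYP-D3(BJ)/def2-SVP in the gas phase, and a barrier is counted from the complex of the two partners. Bond orders are Wiberg bond orders in the IAO basis. The bonds to watch are C2-C6, B9-O8 and C7-B9. 27% into the stretch of the path in which the bonds change, the electronic energy at B3LYP-D3(BJ)/def2-SVP in the gas phase stands at 13.7 kcal/mol above the complex of the two partners; C2-C6 is 2.66 Å long (bond order 0.06), B9-O8 is 1.93 Å long (0.31), C7-B9 is 1.66 Å long (0.86).

Where does the transition state lie? The transition state lies at 54% of the stretch of the path in which the bonds change. The blind forecast that the transition state would be central holds: judged by how far the bond changes have come, the transition state is central.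

The pass itself comes with a barrier in electronic energy above the complex of the two partners at B3LYP-D3(BJ)/def2-SVP in the gas phase that comes to 18.6 kcal/mol. Beside it stands a barrier in electronic energy above the complex of the two partners at ωB97M-V/def2-TZVP//B3LYP-D3(BJ)/def2-SVP in the gas phase that comes to 20.9 kcal/mol. Turning to the height, the blind forecast of 17.0 kcal/mol for the barrier in electronic energy above the complex of the two partners at B3LYP-D3(BJ)/def2-SVP in the gas phase was 1.6 kcal/mol too low, which counts as a hit.

In what sequence do B9-O8 and C7-B9 change? The blind forecast that B9-O8 would change before C7-B9 along the path holds: along the path B9-O8 changes before C7-B9. B9-O8 is half changed at 44% of the stretch of the path in which the bonds change, and C7-B9 is half changed at 64% of that stretch.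

Then take C7-B9 and C2-C6 again. 98% into the stretch of the path in which the bonds change, the electronic energy at B3LYP-D3(BJ)/def2-SVP in the gas phase stands at 14.1 kcal/mol below the complex of the two partners; C2-C6 is 1.62 Å long (bond order 0.92), B9-O8 is 1.38 Å long (1.06), C7-B9 is 2.42 Å long (0.08). At 98% of that stretch the path is not yet at its end: the energy there lies 22.3 kcal/mol above the minimum at the product end of the path. The calculation gives a reaction energy in electronic energy between the minima at the two ends of the path at B3LYP-D3(BJ)/def2-SVP in the gas phase that comes to -36.4 kcal/mol. The blind forecast that the path would run in one stage holds: the path has a single stage.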